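`[CH3:1][OH:7].CC(C)OC[CH:3]=[O:2]>>[CH2:1]=[O:7].CC(C)OC[CH2:3][OH:2]`

`[CH3:1][OH:7].FC(F)C[CH:3]=[O:2]>>[CH2:1]=[O:7].FC(F)C[CH2:3][OH:2]`

The two reactions drawn here belong to one class: read from left to right, each is an uncatalysed transfer of two hydrogens from an alcohol to a carbonyl group.

The isopropoxy member carries an isopropoxy group where the difluoromethyl member carries a difluoromethyl group, and nothing else in the two drawings differs. In each member that group hangs on the unlabelled methylene carbon bonded to C3, one carbon removed from the reacting atom C3, and it stands on no atom that gains or loses a bond. The alcohol in both members is methanol, with H1 on C1 and H7 on O7. The other molecule is an aldehyde, with C3 as its carbonyl carbon and O2 as its carbonyl oxygen. H1 passes from carbon to carbon: H1-C1 breaks and H1-C3 forms. H7 passes from oxygen to oxygen: O7-H7 breaks and H7-O2 forms. C1-O7 rises to a double bond, and C3-O2 drops to a single bond. Methanol becomes formaldehyde, and each aldehyde becomes a primary alcohol that keeps its group.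

The energies at both levels rest on the geometries optimised at B3LYP-D3(BJ)/def2-SVP; the two barriers have the same kind of zero: the separated molecules; electronic energy and the gas phase apply to every barrier here; which barrier is the lower is said only for gaps over 1.0 kcal/mol.

The isopropoxy member comes to a barrier of 22.8 kcal/mol at B3LYP/def2-SVP, the difluoromethyl member to one of 24.2 kcal/mol: the isopropoxy member has the lower barrier, by 1.4 kcal/mol.

For the isopropoxy member the barrier at B3LYP-D3(BJ)/def2-SVP is 19.5 kcal/mol, for the difluoromethyl member it is 20.5 kcal/mol; at 1.0 kcal/mol apart the two are too close to call.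

Set against B3LYP/def2-SVP, B3LYP-D3(BJ)/def2-SVP moves the isopropoxy member's barrier by -3.3 kcal/mol and the difluoromethyl member's by -3.7 kcal/mol: the gap (the difluoromethyl member's barrier less the isopropoxy member's) goes from +1.4 kcal/mol to +1.0 kcal/mol and so moves by 0.4 kcal/mol.

With 250 pairs of 226 reactions of this class counted, the median size of a barrier's move is 5.2 kcal/mol, that of a gap's move 0.6 kcal/mol; 1.2 kcal/mol or less is the move of eight gaps in ten; among the 144 pairs with a called gap at B3LYP/def2-SVP the order is the same at B3LYP-D3(BJ)/def2-SVP for 111, the other way round for none and too close to call for 33; the count takes in this pair too.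

If a further pair of this class is in question, take the gap at B3LYP/def2-SVP as the estimate of the gap at B3LYP-D3(BJ)/def2-SVP, usually to within 1.2 kcal/mol; against a gap's 0.6 kcal/mol, a barrier's own median move is 5.2 kcal/mol: twice as much or more; these numbers leave aside how near either level comes to the truth.

This pair's own move of the gap, 0.4 kcal/mol, lies within the 1.2 kcal/mol that covers eight cases of ten; and the order that is called at B3LYP/def2-SVP cannot be called at B3LYP-D3(BJ)/def2-SVP.

How often such an estimate holds was counted on some computed cases of the class; for further cases it may hold less often.

B3LYP-D3(BJ)/def2-SVP puts the barriers too low: on the same geometries ωB97M-V/def2-TZVP gives 28.4 kcal/mol for the isopropoxy member and 30.0 kcal/mol for the difluoromethyl member.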